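How close can a forecast made from the bare structures come to this transition state?

Begin with what the forecaster could see, and what not. It had the two reacting molecules, the bonds that change, the level of theory and the medium. It had no number from the calculation. So let us read the drawing as it did. The reaction as drawn is `CC(=O)/[CH:2]=[N+:4](\C)[CH2-:8].C/[CH:6]=[CH:3]\[N+](=O)[O-]>>CC(=O)[C@H:2]1[N:4](C)[CH2:8][C@@H:3]([N+](=O)[O-])[C@H:6]1C`. As drawn, from left to right, this step is a 1,3-dipolar cycloaddition of an azomethine ylide to an alkene. Partner A is `[CH2-:8]/[N+:4](C)=[CH:2]/C(C)=O`, which bears C2, N4 and C8, and partner B is `C/[CH:6]=[CH:3]\[N+](=O)[O-]`, which bears C3 and C6.

Take the first structure atom by atom. C2 bears the acetyl group and is drawn with a double bond to N4, which carries a methyl group and a positive formal charge. C8 is a methylene end with a negative formal charge. In the second structure, C3 bears the nitro group, C6 bears a methyl group, and a double bond joins the two. Two bonds form, C2-C6 and C8-C3, and C6-C3 drops to a single bond, as does C2-N4. The product is a five-membered ring with one nitrogen in it.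

Here is what the forecaster reasoned. The forecaster reasoned that C8 would be the stronger donor end, since the acetyl group on C2 should pull density away from that terminus. It reasoned that the nitro group would make C6 the more electrophilic carbon of the alkene. The forecaster concluded that the better donor would meet the poorer acceptor carbon C3, and that the weaker donor C2 would meet C6. The forecaster argued that C8-C3 should still be the shorter of the two forming bonds at the transition state, and that both should be long. The forecaster reasoned that the reactivity of both partners should keep the barrier down, and that the mismatched pairing of the ends should push it up somewhat. It expected an early transition state.

Now for the calculation, and the geometry comes before any energy. This saddle point is endo, with the nitro group as the reference group, and s-cis at the carbonyl group on C2. Its optimised structure has C2-C6 at 2.30 Å at the transition state. The forecast of 2.32 Å for C2-C6 turned out 0.02 Å too long, which counts as a hit. The other forming bond stands at C8-C3 at 2.38 Å. The forecast of 2.20 Å for C8-C3 turned out 0.18 Å too short. Set side by side, C2-C6 at the transition state, 2.30 Å, is shorter than C8-C3, 2.38 Å. The forecast that C8-C3 would be the shorter forming bond does not hold. For scale, the same two bonds come to C2-C6 at 1.58 Å at the product end of the path and C8-C3 at 1.55 Å.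

Next, the height of the climb. Before any energy, a word on how they are counted: unless something else is named, barriers are counted from the separated molecules and given in electronic energy, in the gas phase, at ωB97M-V/def2-TZVP//B3LYP-D3(BJ)/def2-SVP. The path has a barrier that comes to 6.0 kcal/mol in electronic energy above the complex of the two partners at ωB97M-V/def2-TZVP//B3LYP-D3(BJ)/def2-SVP in the gas phase. The step also carries a barrier that comes to -2.4 kcal/mol in electronic energy above the separated molecules at ωB97M-V/def2-TZVP//B3LYP-D3(BJ)/def2-SVP in the gas phase. The blind forecast of 9.0 kcal/mol for the barrier in electronic energy above the separated molecules at ωB97M-V/def2-TZVP//B3LYP-D3(BJ)/def2-SVP in the gas phase turned out 11.4 kcal/mol too high. Counted from the separated molecules this barrier is negative: the two first bind to a complex 8.4 kcal/mol below them, and the saddle point still lies below where they started.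

What does it cost the two partners to reach that geometry? The electronic distortion energy of partner A at B3LYP-D3(BJ)/def2-SVP in the gas phase, 9.2 kcal/mol, and that of partner B, 8.9 kcal/mol, are about the same. Between them the calculation then finds an electronic interaction energy of -24.1 kcal/mol between the two distorted partners at the transition state at B3LYP-D3(BJ)/def2-SVP in the gas phase. Across the whole step there is a reaction energy of -61.5 kcal/mol in electronic energy between the separate, relaxed molecules of the two sides at ωB97M-V/def2-TZVP//B3LYP-D3(BJ)/def2-SVP in the gas phase. As for the form of the path, the path has a single stage.

That leaves the look of the transition state, and for it we need one more definition: by bond order is meant the Wiberg bond order in the IAO basis, by charge the IAO charge, at B3LYP-D3(BJ)/def2-SVP. The saddle point has C2-C6 with a bond order of 0.34 at the transition state and C8-C3 with a bond order of 0.25. Within the old framework it has C6-C3 with a bond order of 1.47 and C8-N4 with a bond order of 1.43. Measured along the path, C2-C6 has made 34% of its change in bond order, and C8-C3 has made 24% of its change in bond order. The structure has a synchronicity of 0.84 at the transition state. The two forming bonds have made 29% of their change in bond order on average at the transition state. The blind forecast that the transition state would be early holds: this is an early transition state.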